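`C[Si](C)(C)C[C:8]#[N+:5][N-:9][CH:2]=[CH2:7]`

The two reactions differ in one group, the substituent on C8: a (trimethylsilyl)methyl group in one member and a cyclopentyl group in the other. The (trimethylsilyl)methyl member is drawn as `C[Si](C)(C)C[C:8]#[N+:5][N-:9][CH:2]=[CH2:7]>>C[Si](C)(C)C[C:8]1=[N:5][N:9]=[CH:2][CH2:7]1`. The cyclopentyl member is drawn as `C1CCC([C:8]#[N+:5][N-:9][CH:2]=[CH2:7])C1>>C1CCC([C:8]2=[N:5][N:9]=[CH:2][CH2:7]2)C1`. Everything else in the two reactants is identical. C8 is triply bonded to N5, which carries a formal positive charge; N5 is joined to N9, which carries a formal negative charge; and N9 bears a two-carbon unit, C2 and C7, joined by a double bond.

The drawn product is a five-membered ring. The one new bond is C8-C7, and it closes that ring. Along the drawn reaction, C8-N5 goes from a triple to a double bond, N9-C2 rises to a double bond and C2-C7 drops to a single bond. The varied group therefore stands directly on an atom that gains a bond, and it lies outside the ring that closes.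

Three questions are open. What does the exchange of this group do to the barrier? What does the transition state of each member look like at the carbon that carries the group? And where does each reaction end?

For the energies, unless something else is named, an energy here is an electronic energy at ωB97M-V/def2-TZVP on geometries from B3LYP-D3(BJ)/def2-SVP in the gas phase, and a barrier is counted from the minimum at the reactant end of the path. On the barrier, the calculation finds that going from the (trimethylsilyl)methyl member to the cyclopentyl member raises the barrier in electronic energy above the minimum at the reactant end of the path at ωB97M-V/def2-TZVP//B3LYP-D3(BJ)/def2-SVP in the gas phase by 1.8 kcal/mol, from 13.2 kcal/mol to 15.0 kcal/mol.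

Now the transition states. As for their place on the path, the transition state is early in both members. The bond to ask about is C8-C7, the new bond at the carbon that carries the varied group. For what follows, bond orders are Wiberg bond orders in the IAO basis, at B3LYP-D3(BJ)/def2-SVP. At this bond, the two members are about the same in the C8-C7 distance and the share of its change in bond order that C8-C7 has made, all at the transition state.

Where does the step end for each member? In the calculation, the reaction energy in electronic energy between the minima at the two ends of the path at ωB97M-V/def2-TZVP//B3LYP-D3(BJ)/def2-SVP in the gas phase for the (trimethylsilyl)methyl member, -47.0 kcal/mol, and that for the cyclopentyl member, -47.6 kcal/mol, are about the same.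

A final pair of numbers comes from the method behind the geometries. The (trimethylsilyl)methyl member has a barrier for the (trimethylsilyl)methyl member of 16.6 kcal/mol in electronic energy above the minimum at the reactant end of the path at B3LYP-D3(BJ)/def2-SVP in the gas phase. The cyclopentyl member has a barrier for the cyclopentyl member of 18.8 kcal/mol in electronic energy above the minimum at the reactant end of the path at B3LYP-D3(BJ)/def2-SVP in the gas phase.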